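`C[C:1]1=[C:6](c2ncco2)[CH2:4][C:3](=[O:7])[CH2:5]1`

Which groups sit on the atoms that react? The reactant is a five-membered cyclic ketone with one double bond in the ring. C3 carries the carbonyl oxygen O7, and its two ring neighbours are the methylene carbons C4 and C5, each with two hydrogens and no other substituent. C4 is bonded to C6, which bears an oxazolyl group, attached through the ring carbon between that group's nitrogen and oxygen. C5 is bonded to C1, which bears a methyl group. C1 and C6 are the two ends of the ring double bond. The reaction as drawn is `C[C:1]1=[C:6](c2ncco2)[CH2:4][C:3](=[O:7])[CH2:5]1>>C[C:1]([C:6](c1ncco1)=[CH2:4])=[CH2:5].[C-:3]#[O+:7]`. As drawn, from left to right, this step is a cheletropic loss of carbon monoxide from a cyclic ketone to a diene.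

What must change for the left side to become the right side? C4-C3 breaks and C5-C3 breaks, so C3 and O7 leave the ring as carbon monoxide. C4-C6 rises to a double bond, C1-C5 rises to a double bond, C3-O7 rises to a triple bond, and C6-C1 drops to a single bond. What remains is an open chain in which C4 and C5 are terminal methylene carbons, while C1 and C6 are the inner carbons of the diene. The methyl group and the oxazolyl group stay on their carbons. That much is bookkeeping from the drawing. How the atoms get there is the part that needs checking.

What might one foresee from the structures alone? The forecaster reasoned that the electron pairs would move in a closed cycle, so the step should pass a single transition state with no intermediate on the way. How high should that transition state lie? Two strong carbon-carbon single bonds would have to stretch before the new pi bonds and the free small molecule paid back the cost, and the forecaster judged the barrier from that cost. Would the two bonds to C3 go at the same pace? The forecaster expected C4-C3 to run ahead of C5-C3. It reasoned, mistakenly, that the oxazolyl group on C6 would delocalize any character developing at C4; in fact C6 would be the middle carbon of an allyl unit, so a charge or radical at C4 would spread to C1 and not into that group. And where on the path should the highest point fall? So much stretching would be needed before the diene formed that the forecaster expected a central transition state. Both bonds should then be stretched and neither yet broken.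

Each of these claims needs a number, and each number needs its terms. A height needs its reference fixed: energies are given in electronic energy at B3LYP-D3(BJ)/def2-SVP in the gas phase, unless something else is named, and a barrier is counted from the minimum at the reactant end of the path. How far a bond has changed needs its measure as well: the bond orders are of Wiberg's kind, in the IAO basis.

What do the two bonds at C3 look like partway up the climb? 26% into the stretch of the path in which the bonds change, the electronic energy at B3LYP-D3(BJ)/def2-SVP in the gas phase stands at 39.8 kcal/mol above the minimum at the reactant end of the path; C4-C3 is 1.69 Å long (bond order 0.85), C5-C3 is 1.94 Å long (0.69).

The next thing to look for is the highest point. Where on that stretch does it lie? The transition state lies at 55% of the stretch of the path in which the bonds change. And how high is it? The climb comes out as a barrier in electronic energy above the minimum at the reactant end of the path at B3LYP-D3(BJ)/def2-SVP in the gas phase that comes to 56.8 kcal/mol. Beside it stands a barrier in electronic energy above the minimum at the reactant end of the path at ωB97M-V/def2-TZVP//B3LYP-D3(BJ)/def2-SVP in the gas phase that comes to 58.6 kcal/mol.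

The height first: the blind forecast of 47.0 kcal/mol for the barrier in electronic energy above the minimum at the reactant end of the path at B3LYP-D3(BJ)/def2-SVP in the gas phase lies 9.8 kcal/mol under the calculated value. As for the position, the blind forecast that the transition state would be central holds: judged by how far the bond changes have come, the transition state is central.

Does anything interrupt the path, some resting point between the two ends? The forecast that the path would run in one stage holds: the path has a single stage.

Do the two breaking bonds change together or one after the other? For this the useful measure is the place where each bond has gone through the middle of its change. C4-C3 reaches half of its change at 53% of the stretch of the path in which the bonds change, and C5-C3 reaches half of its change at 43% of that stretch. The blind forecast that C4-C3 would change before C5-C3 along the path has the numbers leaning against it: they put C5-C3 ahead, though not by enough on every measure for a firm call.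

That leaves the far side of the summit. What remains of the two bonds at C3 there? 73% into the stretch of the path in which the bonds change, the electronic energy at B3LYP-D3(BJ)/def2-SVP in the gas phase stands at 51.9 kcal/mol above the minimum at the reactant end of the path; C4-C3 is 2.27 Å long (bond order 0.21), C5-C3 is 2.44 Å long (0.15). At 73% of that stretch the path is not yet at its end: the energy there lies 19.0 kcal/mol above the minimum at the product end of the path. The calculation gives a reaction energy of 32.9 kcal/mol in electronic energy between the minima at the two ends of the path at B3LYP-D3(BJ)/def2-SVP in the gas phase. This step's reaction energy is better taken from ωB97M-V/def2-TZVP, which on the same geometries gives +27.4 kcal/mol.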